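The forecaster could see the structures, the bonds that change, the level and the medium; it could see no number of the calculation. The step in front of it is drawn as `[CH:8]#[N+:5][S-:9].c1coc([C:1]2=[CH:4]CCC2)n1>>c1coc([C@@:1]23CCC[C@@H:4]2[S:9][N:5]=[CH:8]3)n1`.

As drawn, from left to right, this step is a 1,3-dipolar cycloaddition of a nitrile sulfide to an alkene.

Partner A is `[CH:8]#[N+:5][S-:9]`, which bears N5, C8 and S9, and partner B is `[CH:4]1=[C:1](c2ncco2)CCC1`, which bears C1 and C4. C8 and S9 are the two ends of partner A, with N5 between them. C1 carries the oxazole ring and C4 carries a hydrogen, and these two carbons share the double bond of the cyclopentene ring. Two bonds form, C8-C1 and S9-C4. C1-C4 drops to a single bond, and C8-N5 goes from a triple to a double bond. A new ring closes through C1, C4, S9, N5 and C8, and it shares C1-C4 with the old ring. C1 ends as a quaternary carbon.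

How high should the climb be? The forecaster reasoned that a nitrile sulfide is among the more reactive dipoles. It reasoned that the sulfur end is large, soft and poorly bonded, which should keep the intrinsic barrier low. The forecaster argued that the alkene is trisubstituted and that C1 must become quaternary. It thought that the loss of conjugation between the oxazole ring and the alkene should raise the cost somewhat. The forecaster concluded that the barrier should sit somewhat above the intrinsic value.

What should the saddle point look like? The forecaster reasoned that a sulfur-carbon single bond is long, so S9-C4 should be the longer of the two distances there. The forecaster judged the step strongly exothermic, with a pi bond and a weak dipole going over into two sigma bonds. It concluded that the transition state should lie early and that both new bonds should stay far from their final lengths.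

What are the two ends of the step worth? Energies are given in electronic energy at ωB97M-V/def2-TZVP//B3LYP-D3(BJ)/def2-SVP in the gas phase, unless something else is named, and a barrier is counted from the separated molecules. The step as a whole comes to a reaction energy of -50.9 kcal/mol in electronic energy between the separate, relaxed molecules of the two sides at ωB97M-V/def2-TZVP//B3LYP-D3(BJ)/def2-SVP in the gas phase. Between these ends the calculation locates a saddle point with a single imaginary frequency of 375i cm-1, and the path runs in one stage.

What separates the frontier orbitals of the two partners? The computed orbitals leave a gap of 5.2 eV from the HOMO of partner A to the LUMO of partner B at B3LYP-D3(BJ)/def2-SVP. In the other direction stands a gap of 5.4 eV from the HOMO of partner B to the LUMO of partner A at B3LYP-D3(BJ)/def2-SVP.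

How is the climb built up? The 15.4 kcal/mol of electronic energy to distort partner A, the 6.1 kcal/mol of electronic energy to distort partner B and the electronic interaction energy of -17.9 kcal/mol between them add up to the barrier of 3.6 kcal/mol in electronic energy above the separated molecules at B3LYP-D3(BJ)/def2-SVP in the gas phase. The electronic distortion energy of partner B at B3LYP-D3(BJ)/def2-SVP in the gas phase, 6.1 kcal/mol, is smaller than that of partner A, 15.4 kcal/mol.

How high is the step, then? For its height the calculation gives a barrier of 7.3 kcal/mol in electronic energy above the separated molecules at ωB97M-V/def2-TZVP//B3LYP-D3(BJ)/def2-SVP in the gas phase. The blind forecast of 13.0 kcal/mol for the barrier in electronic energy above the separated molecules at ωB97M-V/def2-TZVP//B3LYP-D3(BJ)/def2-SVP in the gas phase came out 5.7 kcal/mol too high.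

How long are the new bonds at the saddle point? The optimised structure has a C8-C1 distance of 2.22 Å at the transition state. The forecast of 2.35 Å for C8-C1 came out 0.13 Å too long, which counts as a hit. The other new bond stands at an S9-C4 distance of 2.73 Å. The forecast of 2.45 Å for S9-C4 came out 0.28 Å too short. For comparison, the finished ring has a C8-C1 distance of 1.53 Å at the product end of the path and an S9-C4 distance of 1.86 Å.

Where does charge sit on the two ends of partner A? The charges are IAO charges and the bond orders are of Wiberg's kind, in the IAO basis, at B3LYP-D3(BJ)/def2-SVP. The computed path has -0.11 e on S9 at the reactant end of the path and 0.02 e on S9 at the transition state. At the carbon end it has -0.07 e on C8 at the reactant end of the path and -0.03 e on C8 at the transition state.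

How far have the bonds come at the saddle point? The new bonds show C8-C1 with a bond order of 0.27 and S9-C4 with a bond order of 0.28. Partner A has C8-N5 with a bond order of 2.25, and partner B has C1-C4 with a bond order of 1.50. Counted against the whole path, C8-C1 stands at 28% of its change in bond order, and S9-C4 stands at 30% of its change in bond order. The two forming bonds have made 29% of their change in bond order on average. At the transition state, S9-C4 and C8-C1 are about equally far along. The blind forecast that the transition state would be early holds: this is an early transition state.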